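Which bonds have to be made and broken when `C[Si](C)(C)C[C@@H:6]1[CH2:8][N:5](C)[C:7]1=O>>C[N:5]=[C:7]=O.C[Si](C)(C)C[CH:6]=[CH2:8]` is read from left to right?

As drawn, from left to right, this step is a [2+2] cycloreversion of a beta-lactam to an alkene and an isocyanate.

C6-C7 and C8-N5 are the two bonds that break, and they share no atom. The other two bonds of the ring, C6-C8 and N5-C7, stay in place, and each rises to a double bond. No pair of atoms becomes newly bonded here: what is made is extra bond order between atoms that are already neighbours.

Now look at the reactant, `C[N:5]1[CH2:8][C@@H:6](C[Si](C)(C)C)[C:7]1=O`. It holds a four-membered ring of three carbons and one nitrogen. Going round it, N5 is bonded to C7, C7 to C6, C6 to C8, and C8 back to N5. C7 is the carbonyl carbon of the lactam, with its oxygen outside the ring. N5 is the amide nitrogen, and it carries a methyl group and no hydrogen. C8 is a ring methylene with two hydrogens. C6 is the one stereocentre as drawn: it carries one hydrogen and a side chain, in which a methylene group joins C6 to a silicon atom bearing three methyl groups. No bond to silicon is on the list of changes, and neither is the bond from C7 to its oxygen.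

The ring is gone on the right, and two molecules stand in its place. In the isocyanate `C[N:5]=[C:7]=O`, C7 now bears two double bonds, one to N5 and one to oxygen. In the alkene `[CH2:8]=[CH:6]C[Si](C)(C)C`, the new double bond joins C6 and C8, with C8 as a terminal methylene and C6 bearing the silicon side chain, no longer a stereocentre.

B3LYP-D3(BJ)/def2-SVP for energies, geometries and harmonic frequencies alike, an ideal gas at 298.15 K and 1 atm; in this class one molecule passes through the saddle point, and barriers count from the reactant at its lowest located minimum.

The Gibbs free energy of activation is the electronic barrier plus the changes in zero-point energy and thermal enthalpy, plus the entropy term, which is minus the temperature times the change in entropy.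

This reaction's barrier: 60.0 kcal/mol in electronic energy, 54.5 kcal/mol in free energy; the correction is -5.5 kcal/mol.

The entropy term alone comes to -2.5 kcal/mol: a single molecule keeps its translation and nearly all its rotation on the way to the saddle point.

43 reactions of the class are counted: their median correction is -3.8 kcal/mol, and four of five run from -4.8 kcal/mol to -2.3 kcal/mol; here it lies under that range.

Taking 3.8 kcal/mol off the electronic barrier of each of these reactions gave the one in free energy to within 1.5 kcal/mol in at least four cases in five: the margin to keep.

For this reaction the median correction gives 56.2 kcal/mol, the computed barrier 54.5 kcal/mol: a gap of 1.7 kcal/mol, outside the margin.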